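`C[C:4]1=[C:2](Cl)[C@@H:5]2CC[C@H:7]1[C:9]2=[O:3]>>C[C:4]1=[CH:7]CC[CH:5]=[C:2]1Cl.[C-:9]#[O+:3]`

`C[C:4]1=[C:2](c2ccccc2)[C@@H:5]2CC[C@H:7]1[C:9]2=[O:3]>>C[C:4]1=[CH:7]CC[CH:5]=[C:2]1c1ccccc1.[C-:9]#[O+:3]`

Taken from left to right as drawn, the one reaction is a cheletropic loss of carbon monoxide from a cyclic ketone to a diene and so is the other.

The chloro member and the phenyl member have one skeleton on the left-hand side: a bridged ketone built on a six-membered carbon ring. In each, the carbonyl carbon C9, double-bonded to O3, bridges the ring atoms C5 and C7, a double bond joins C2 and C4, and a methyl group stands on C4. On the right-hand side of each stand two separate molecules: a six-membered ring with two carbon-carbon double bonds, and carbon monoxide.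

The bond changes are the same in both. C5-C9 breaks and C7-C9 breaks, so C9 and O3 stand apart from the ring on the right-hand side. C9-O3 is a double bond on the left-hand side and the triple bond of carbon monoxide on the right-hand side. C5-C2 rises to a double bond, C4-C7 rises to a double bond, and C2-C4 drops to a single bond.

The one group that differs stands on C2: a chlorine atom in the chloro member, a phenyl ring in the phenyl member. On the left-hand side, C2 carries it as one end of the C2-C4 double bond. On the right-hand side, C2 carries it as one end of the C5-C2 double bond. The group therefore sits on an atom whose own bonds change, and that atom is next to C5, one end of a broken bond. C7, the other atom bonded to C9 on the left-hand side, is two bonds from C2.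

A reaction energy is, for both members, the difference between the separate, relaxed molecules of the two sides, left-hand side subtracted from right-hand side; in the solvent model no structure is relaxed again: reactants and products stand as optimised in the gas phase; lower means further towards the negative; at 1.0 kcal/mol or less apart, two reaction energies are too close to call; the four reaction energies are electronic energies, computed at B3LYP-D3(BJ)/def2-SVP.

The chloro member has a reaction energy of 11.8 kcal/mol in the gas phase, the phenyl member one of 14.2 kcal/mol; the chloro member's reaction energy is the lower of the two, by 2.4 kcal/mol.

Taken in a conductor-like polarizable continuum model of toluene, the reaction energy is 12.8 kcal/mol in the chloro member's case and 15.5 kcal/mol in the phenyl member's: a difference of 2.7 kcal/mol, and the chloro member lies lower.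

On paper, the phenyl member's reaction forwards and the chloro member's backwards add up to an exchange, whose energy is the phenyl member's reaction energy less the chloro member's.

On going from the gas phase to the conductor-like model of toluene the reaction energy of the chloro member shifts by +1.0 kcal/mol, the one of the phenyl member by +1.3 kcal/mol: the difference goes from +2.4 kcal/mol to +2.7 kcal/mol, a change of 0.3 kcal/mol.

From 264 reactions of this class 320 pairs were formed and counted: one reaction energy shifts by 1.3 kcal/mol and a pair's difference by 0.2 kcal/mol (median sizes); in eight pairs out of ten the difference changes by 0.4 kcal/mol at most; ranking is possible in the gas phase for 192 pairs: in the conductor-like model of toluene the ranking comes out the same in 178, opposite in none, too close to call in 14; this pair is part of that count.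

If a further pair from the class is to be judged, take the difference in the conductor-like model of toluene to be its value in the gas phase: within 0.4 kcal/mol of that value eight times out of ten; of the 192 ranked pairs the ranking survives in 178; single reaction energies are shifted at least twice as much, 1.3 kcal/mol against 0.2 kcal/mol in the median; what is measured is the change of medium, not the error of the continuum model.

Held against that rule, this pair's difference changes by 0.3 kcal/mol, within the rule's 0.4 kcal/mol; in the gas phase as in the conductor-like model of toluene, the lower reaction energy belongs to the chloro member.

How often such an estimate holds was counted on some computed cases of the class; for further cases it may hold less often.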